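In `CO[C:4]1=[N:2][C@H:8](C2CCC2)[CH2:5]1>>CO[C:4](/[N:2]=[CH:8]/C1CCC1)=[CH2:5]`, a methoxy group sits on C4 and a cyclobutyl group on C8, and C8 also bears one hydrogen. C5 is a methylene carbon bonded to both C4 and C8, and N2, which carries no substituent, completes the four-membered ring. C4 and N2 share the one double bond of that ring. On the right of the arrow the ring is gone: the methoxy group stays on C4, the cyclobutyl group stays on C8, and C5 has become a methylene end. Comparing the two sides, C5-C8 breaks, C5-C4 rises to a double bond, N2-C8 rises to a double bond and C4-N2 drops to a single bond. One bond breaks, and none forms. The step drawn here, read from left to right, is a four-electron ring opening of a 1-azetine.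

The saddle point and the minima on both sides were optimised at one level, B3LYP-D3(BJ)/def2-SVP, and every other level is a single point on those structures. How high does the saddle point lie above the reactant? How far apart do the numbers for this one saddle point stand from level to level? And what does each level give for the energy between the two sides?

For the numbers that follow, the level is B3LYP-D3(BJ)/def2-SVP in the gas phase and the energies are given in electronic energy, unless something else is named; a barrier is counted from the reactant at its lowest located minimum. For the barrier itself, keeping the structures of the saddle point and of the minima on both sides as B3LYP-D3(BJ)/def2-SVP gave them, the barrier in electronic energy above the reactant at its lowest located minimum in the gas phase is 35.4 kcal/mol at B3LYP-D3(BJ)/def2-SVP, 35.0 kcal/mol at B3LYP/6-31G(d), 35.8 kcal/mol at B3LYP-D3(BJ)/6-31G(d), 38.5 kcal/mol at M06-2X/def2-TZVP, 39.1 kcal/mol at PBE0-D3(BJ)/def2-SVP and 37.1 kcal/mol at PBE0-D3(BJ)/def2-TZVP.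

Now the two sides of the step, counted from the ring to the open chain. The optimised structures themselves carry a reaction energy in electronic energy between the separate, relaxed molecules of the two sides at B3LYP-D3(BJ)/def2-SVP in the gas phase that comes to -0.5 kcal/mol. The first single point yields a reaction energy in electronic energy between the separate, relaxed molecules of the two sides at B3LYP/6-31G(d)//B3LYP-D3(BJ)/def2-SVP in the gas phase that comes to 0.2 kcal/mol. The second brings a reaction energy in electronic energy between the separate, relaxed molecules of the two sides at B3LYP-D3(BJ)/6-31G(d)//B3LYP-D3(BJ)/def2-SVP in the gas phase that comes to 1.0 kcal/mol. The third has a reaction energy in electronic energy between the separate, relaxed molecules of the two sides at M06-2X/def2-TZVP//B3LYP-D3(BJ)/def2-SVP in the gas phase that comes to 2.6 kcal/mol. The fourth yields a reaction energy in electronic energy between the separate, relaxed molecules of the two sides at PBE0-D3(BJ)/def2-SVP//B3LYP-D3(BJ)/def2-SVP in the gas phase that comes to 5.2 kcal/mol. The fifth brings a reaction energy in electronic energy between the separate, relaxed molecules of the two sides at PBE0-D3(BJ)/def2-TZVP//B3LYP-D3(BJ)/def2-SVP in the gas phase that comes to 4.5 kcal/mol.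

What remains is the distance of each single point from the barrier at the level of the geometry, taken in the same order. For the first single point, in electronic energy in the gas phase, the change from B3LYP-D3(BJ)/def2-SVP to B3LYP/6-31G(d)//B3LYP-D3(BJ)/def2-SVP moves the barrier, counted from the reactant at its lowest located minimum, by 0.4 kcal/mol, which counts as about the same. For the second, in electronic energy in the gas phase, the change from B3LYP-D3(BJ)/def2-SVP to B3LYP-D3(BJ)/6-31G(d)//B3LYP-D3(BJ)/def2-SVP moves the barrier, counted from the reactant at its lowest located minimum, by 0.4 kcal/mol, which counts as about the same. Turning to the third, in electronic energy in the gas phase, the change from B3LYP-D3(BJ)/def2-SVP to M06-2X/def2-TZVP//B3LYP-D3(BJ)/def2-SVP raises the barrier, counted from the reactant at its lowest located minimum, by 3.0 kcal/mol. With the fourth, in electronic energy in the gas phase, the change from B3LYP-D3(BJ)/def2-SVP to PBE0-D3(BJ)/def2-SVP//B3LYP-D3(BJ)/def2-SVP raises the barrier, counted from the reactant at its lowest located minimum, by 3.7 kcal/mol. For the fifth, in electronic energy in the gas phase, the change from B3LYP-D3(BJ)/def2-SVP to PBE0-D3(BJ)/def2-TZVP//B3LYP-D3(BJ)/def2-SVP raises the barrier, counted from the reactant at its lowest located minimum, by 1.7 kcal/mol.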